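`COC/[N:3]=[C:7](\C)[O:6][C:4](C)=O>>COC[N:3]([C:7](C)=[O:6])[C:4](C)=O`

`C[C:4](=O)[O:6]/[C:7](C)=[N:3]/C1CCC1>>C[C:4](=O)[N:3](C1CCC1)[C:7](C)=[O:6]`

One class holds both reactions shown: taken from left to right as drawn, either one is a Mumm rearrangement.

The methoxymethyl member and the cyclobutyl member share one reacting core of four labelled atoms: N3, C7, O6 and C4. In both, C7 and C4 each carry a methyl group, and C4 also bears a doubly bonded oxygen. On the left-hand side of each reaction stands a molecule in which N3 is doubly bonded to C7, C7 is singly bonded to O6, and O6 is singly bonded to the acetyl carbon C4. On the right-hand side stands a single molecule in which N3 carries two acetyl groups, one through C4 and one through C7, and O6 is the carbonyl oxygen on C7. The right-hand side has the new bond N3-C4, and O6-C4 is gone. C7-O6 rises to a double bond, and C7-N3 drops to a single bond. The one group that is changed is the substituent on N3, and it sits directly on that atom on both sides. In the methoxymethyl member, a methylene carbon joins N3 and bears the ether oxygen with its methyl group. In the cyclobutyl member, N3 is joined to one carbon of a four-membered carbon ring.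

Two reaction energies within 1.0 kcal/mol of each other are too close to call; otherwise the more negative one is named as the lower; only the medium changes; the reaction energies stay electronic and at B3LYP-D3(BJ)/def2-SVP; both reaction energies are defined alike: the difference between the reactant and the product, each at its lowest located minimum, with the left-hand side subtracted; structures are not part of the comparison: reactants and products are the gas-phase ones in both media.

The reaction energies in the gas phase are -20.4 kcal/mol (the methoxymethyl member) and -15.9 kcal/mol (the cyclobutyl member): a difference of 4.5 kcal/mol, and the methoxymethyl member lies lower.

The methoxymethyl member's reaction energy in a conductor-like polarizable continuum model of toluene amounts to -20.5 kcal/mol, the cyclobutyl member's to -15.8 kcal/mol; the difference comes to 4.7 kcal/mol, and the lower value belongs to the methoxymethyl member.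

Subtracting the methoxymethyl member's reaction energy from the cyclobutyl member's gives the energy of a formal exchange: the cyclobutyl member's reaction forwards, the methoxymethyl member's backwards.

Between the gas phase and the conductor-like model of toluene the shifts in reaction energy are -0.1 kcal/mol for the methoxymethyl member, +0.1 kcal/mol for the cyclobutyl member; the difference was +4.5 kcal/mol and becomes +4.7 kcal/mol: a change of 0.2 kcal/mol.

From 109 reactions of this class 136 pairs were formed and counted: signs aside, the median is 0.5 kcal/mol for a reaction energy's shift and 0.3 kcal/mol for a difference's change, and 0.6 kcal/mol bounds the change in eight pairs out of ten; for the 96 pairs that can be ranked in the gas phase, the ranking in the conductor-like model of toluene is the same in 93, reversed in none and too close to call in 3; this pair was itself counted.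

If the pair is a new one of this class, no correction is applied: the difference in the gas phase is taken over in the conductor-like model of toluene, and eight times out of ten that misses by 0.6 kcal/mol or less; the ranking is kept in 93 of 96 ranked pairs; the 0.3 kcal/mol of a difference compares with 0.5 kcal/mol for a reaction energy on its own: larger, though not double; the accuracy of the continuum model is not what these counts test.

For this pair the rule is off by 0.2 kcal/mol, a miss within the 0.6 kcal/mol that covers eight pairs in ten; and the methoxymethyl member keeps the lower reaction energy from the gas phase to the conductor-like model of toluene.

How often such an estimate holds was counted on some computed cases of the class; for further cases it may hold less often.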